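What sits on the reacting atoms of `CC[C:4]#[N+:6][N-:8]C.FC(F)(F)[N:2]=[CH2:3]>>CC[C:4]1=[N:6][N:8](C)[CH2:3][N:2]1C(F)(F)F`? In the first molecule, C4 carries an ethyl group, N8 carries a methyl group, and N6, between them in the chain, carries no group. In the second molecule, N2 bears a trifluoromethyl group, and C3 is a methylene carbon with two hydrogens.

The step drawn here, read from left to right, is a 1,3-dipolar cycloaddition of a nitrile imine to an imine.

How is each reactant drawn? In `CC[C:4]#[N+:6][N-:8]C`, C4 is triply bonded to N6, which has a formal positive charge, and N6 is singly bonded to N8, which has a formal negative charge. In `[CH2:3]=[N:2]C(F)(F)F`, N2 is doubly bonded to C3.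

What does the product look like? `CC[C:4]1=[N:6][N:8](C)[CH2:3][N:2]1C(F)(F)F` is a ring of five atoms, running C4, N6, N8, C3, N2 and back to C4, with three nitrogens and two carbons. It has no formal charges, and its one ring double bond lies between C4 and N6.

Which bonds are new, and which are gone? Two bonds form: C4-N2 and N8-C3. No bond breaks outright. C4-N6 drops from a triple to a double bond, and N2-C3 drops to a single bond.

Both levels are run on one set of geometries, from B3LYP-D3(BJ)/def2-SVP; the comparison is of electronic energies in the gas phase; a reaction energy is the difference between the separate, relaxed molecules of the two sides.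

At B3LYP-D3(BJ)/def2-SVP this step's reaction energy is -65.8 kcal/mol; at ωB97M-V/def2-TZVP it is -69.2 kcal/mol; that is a shift of -3.4 kcal/mol.

Over 49 counted steps of this class, the shift has a median of -3.0 kcal/mol, eight of ten from -4.9 kcal/mol to -1.7 kcal/mol; this step, one of those counted, lies inside that span.

As to a further step of the class, the estimate of the reaction energy at ωB97M-V/def2-TZVP is the value at B3LYP-D3(BJ)/def2-SVP less 3.0 kcal/mol, with a margin of 1.9 kcal/mol (how far the span above reaches from its median); the margin tells how well the one level can stand in for the other in this class, not how accurate either is.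

On this step: -65.8 kcal/mol less 3.0 kcal/mol gives -68.8 kcal/mol, where ωB97M-V/def2-TZVP gives -69.2 kcal/mol; 0.4 kcal/mol apart, inside the margin.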